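Student: Can you walk me through this step, from the left of the arrow to the right?

Tutor: Gladly, and we will take it slowly. Begin at the reactant end of the path, with the species on the left of the arrow: `C=C[O-:2].CO[C:4]1=[CH:1]CCC[C:9]1=[O:5]>>C=C[O:2][C@@H:1]1CCC[C:9]([O-:5])=[C:4]1OC`.

One species on the left is a two-carbon anion. Its two carbons are joined by a double bond, and O2 stands on one of them and carries the negative charge. The other species is a six-membered ring of carbon atoms. In that ring, C1 and C4 are joined by a double bond, and C1 bears one hydrogen. C4 bears a methoxy group and is also bonded to C9, which carries O5 as a carbonyl oxygen.

Now read the right side of the arrow. O2 is bonded to C1, and O2-C1 is the one new bond in the drawing. C1 is now a stereocentre and still bears its hydrogen. Around it, the drawn bonds of the ring have changed: C1-C4 drops to a single bond, C4-C9 rises to a double bond, and C9-O5 drops to a single bond. The negative charge now stands on O5, the methoxy group is still on C4, and the ring still has six atoms.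

The step drawn here, read from left to right, is a conjugate addition to an unsaturated carbonyl compound.

We need two conventions for the walk along the path. For the energies, barriers are counted from the complex of the two partners; unless something else is named they are given in electronic energy, in a conductor-like polarizable continuum model of dimethyl sulfoxide, at B3LYP-D3(BJ)/ma-def2-SVP (with p functions on hydrogen); the geometries were optimised in that medium too. For the bonds, by bond order is meant the Wiberg bond order in the IAO basis, by charge the IAO charge. Along the path the bonds change in one stage.

Keep your eye on O2 and C1. 3% into the stretch of the path in which the bonds change, the electronic energy at B3LYP-D3(BJ)/ma-def2-SVP (with p functions on hydrogen) in a conductor-like polarizable continuum model of dimethyl sulfoxide stands at 2.2 kcal/mol above the complex of the two partners; O2-C1 is 2.70 Å long (bond order 0.05).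

Stay with O2-C1. 49% into that stretch the energy stands at 7.4 kcal/mol; O2-C1 is 2.18 Å long (bond order 0.20).

Where does the transition state lie? The transition state comes at 76% of the stretch of the path in which the bonds change. Judged by how far the bond changes have come, the transition state is late.

How high is that transition state? The calculation finds a 10.5 kcal/mol barrier in electronic energy above the complex of the two partners at B3LYP-D3(BJ)/ma-def2-SVP (with p functions on hydrogen) in a conductor-like polarizable continuum model of dimethyl sulfoxide. Beside it stands a 10.8 kcal/mol barrier in electronic energy above the complex of the two partners at ωB97M-V/def2-TZVP//B3LYP-D3(BJ)/ma-def2-SVP (with p functions on hydrogen) in a conductor-like polarizable continuum model of dimethyl sulfoxide.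

What has become of O2-C1 past the transition state? 98% into the stretch of the path in which the bonds change, the electronic energy at B3LYP-D3(BJ)/ma-def2-SVP (with p functions on hydrogen) in a conductor-like polarizable continuum model of dimethyl sulfoxide stands at 8.1 kcal/mol above the complex of the two partners; O2-C1 is 1.55 Å long (bond order 0.77). Next comes a reaction energy in electronic energy between the minima at the two ends of the path at B3LYP-D3(BJ)/ma-def2-SVP (with p functions on hydrogen) in a conductor-like polarizable continuum model of dimethyl sulfoxide that comes to 7.0 kcal/mol.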